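The bonds that have to be made and broken are read from the labelled atoms of `C[C:6]#[N+:9][CH2-:8].C[C:2]#[C:7]c1ccoc1>>C[C:6]1=[N:9][CH2:8][C:2](C)=[C:7]1c1ccoc1`. As drawn, from left to right, this step is a 1,3-dipolar cycloaddition of a nitrile ylide to an alkyne. The left-hand molecule, the nitrile ylide, has three reacting atoms in a chain: C6, which carries a methyl group, is triply bonded to N9, which bears a formal positive charge, and N9 is singly bonded to C8, a methylene end with a formal negative charge. The right-hand molecule, the alkyne, has its triple bond between C2 and C7; C2 carries a methyl group, and C7 carries a furan ring, joined through a ring carbon that has no bond to the ring oxygen. Two bonds are new on the product side: C6-C7 forms between the ylide's methyl-bearing carbon and the furan-bearing alkyne carbon, and C8-C2 forms between the methylene end and the methyl-bearing alkyne carbon. No bond breaks as drawn; C7-C2 drops to a double bond, and C6 and N9 are joined by a double bond in place of the triple one. The product is a neutral five-membered ring of N9 and the four carbons C6, C7, C2 and C8. The energies are electronic, in the gas phase; the geometries come from B3LYP-D3(BJ)/def2-SVP and stay the same at both levels; by reaction energy is meant the difference between the separate, relaxed molecules of the two sides. At B3LYP-D3(BJ)/def2-SVP this step's reaction energy is -90.4 kcal/mol; at B3LYP-D3(BJ)/def2-TZVP it is -85.4 kcal/mol; the shift is +5.0 kcal/mol. For this class (296 counted steps), the shift has its median at +5.6 kcal/mol; +5.1 kcal/mol to +6.4 kcal/mol holds eight of ten; among those counted, this step lies under that span. For a further step of this class, the estimate of the reaction energy at B3LYP-D3(BJ)/def2-TZVP is the value at B3LYP-D3(BJ)/def2-SVP plus 5.6 kcal/mol, allowing 0.8 kcal/mol (how far the span above reaches from its median); it is the shift's spread that the margin measures: how near either level comes to the true value is another matter. This step by the rule: -90.4 kcal/mol plus 5.6 kcal/mol comes to -84.8 kcal/mol, where B3LYP-D3(BJ)/def2-TZVP gives -85.4 kcal/mol, a gap of 0.6 kcal/mol, inside the margin; a step beyond the span's end nearer the median can still lie inside the margin, which is the span's longer side. On the same geometries the more reliable ωB97M-V/def2-TZVP gives this step a reaction energy of -95.2 kcal/mol.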